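I look at the drawn reactant before anything else. The reactant `C[C@@:5]1(c2cccc(C#N)c2)[CH2:6][C:7](=O)[O:1]1` holds a four-membered ring made of three carbons and one oxygen. C5 carries a methyl group and a phenyl ring with a cyano group on it, and C5 is bonded to the ring oxygen O1. C6 is a methylene group between C5 and C7. C7 is the carbonyl carbon, and it closes the ring through O1.

Now the other side. `C[C:5](=[O:1])c1cccc(C#N)c1` is a ketone and `[CH2:6]=[C:7]=O` is ketene. So C6-C5 breaks and O1-C7 breaks. C5-O1 rises to a double bond, and C6-C7 rises to a double bond. One ring becomes two separate molecules.

I have two questions. How high is the saddle point of this step? And how far does that number differ from level to level?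

The saddle point and the minima on both sides were optimised at B3LYP-D3(BJ)/def2-SVP in the gas phase. Every other level is a single point on those geometries. The level is B3LYP-D3(BJ)/def2-SVP in the gas phase and the energies are given in electronic energy, unless something else is named; a barrier is counted from the reactant at its lowest located minimum.

I start with the level that found the structures, and it gives a barrier of 47.8 kcal/mol in electronic energy above the reactant at its lowest located minimum at B3LYP-D3(BJ)/def2-SVP in the gas phase. Next I change the basis set alone on those geometries, and I get a barrier of 45.4 kcal/mol in electronic energy above the reactant at its lowest located minimum at B3LYP-D3(BJ)/def2-TZVP//B3LYP-D3(BJ)/def2-SVP in the gas phase. Now I swap functional and basis set, which yields a barrier of 53.7 kcal/mol in electronic energy above the reactant at its lowest located minimum at M06-2X/6-311+G(d,p)//B3LYP-D3(BJ)/def2-SVP in the gas phase. The remaining level on the same geometries returns a barrier of 55.6 kcal/mol in electronic energy above the reactant at its lowest located minimum at ωB97X-D/6-311+G(d,p)//B3LYP-D3(BJ)/def2-SVP in the gas phase.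

Where do the ketone and the ketene end up against the reactant? I keep the same order of levels. The opening entry is a 25.7 kcal/mol reaction energy in electronic energy between the separate, relaxed molecules of the two sides at B3LYP-D3(BJ)/def2-SVP in the gas phase. With the changed basis set I get a 20.0 kcal/mol reaction energy in electronic energy between the separate, relaxed molecules of the two sides at B3LYP-D3(BJ)/def2-TZVP//B3LYP-D3(BJ)/def2-SVP in the gas phase. The other two levels give a 25.7 kcal/mol reaction energy in electronic energy between the separate, relaxed molecules of the two sides at M06-2X/6-311+G(d,p)//B3LYP-D3(BJ)/def2-SVP in the gas phase and a 26.4 kcal/mol reaction energy in electronic energy between the separate, relaxed molecules of the two sides at ωB97X-D/6-311+G(d,p)//B3LYP-D3(BJ)/def2-SVP in the gas phase.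

That leaves the second question, so I go back to the barriers and take each shift in turn. I begin with the basis set: set against B3LYP-D3(BJ)/def2-SVP, B3LYP-D3(BJ)/def2-TZVP//B3LYP-D3(BJ)/def2-SVP lowers the barrier, counted from the reactant at its lowest located minimum, by 2.4 kcal/mol, both in electronic energy in the gas phase. Then comes the next functional: set against B3LYP-D3(BJ)/def2-SVP, M06-2X/6-311+G(d,p)//B3LYP-D3(BJ)/def2-SVP raises the barrier, counted from the reactant at its lowest located minimum, by 5.9 kcal/mol, both in electronic energy in the gas phase. I finish with the remaining one: set against B3LYP-D3(BJ)/def2-SVP, ωB97X-D/6-311+G(d,p)//B3LYP-D3(BJ)/def2-SVP raises the barrier, counted from the reactant at its lowest located minimum, by 7.8 kcal/mol, both in electronic energy in the gas phase.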